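`COC(=O)C[N+:8](=[CH2:5])[O-:3].C1CC1[CH:2]=[CH2:1]`

Two bonds have to be made, C5-C2 and O3-C1, in the reaction as drawn, `COC(=O)C[N+:8](=[CH2:5])[O-:3].C1CC1[CH:2]=[CH2:1]>>COC(=O)C[N:8]1[CH2:5][C@H:2](C2CC2)[CH2:1][O:3]1`, and no drawn bond breaks. C5-N8 drops to a single bond, and C2-C1 drops to a single bond. As drawn, from left to right, this step is a 1,3-dipolar cycloaddition of a nitrone to an alkene.

Take nothing on trust and read the atoms one at a time. C5 is the methylene end of the double bond to N8. N8 carries the formal positive charge and O3 the formal negative charge, and N8 also bears a methylene group leading to the ester group. The atoms of that ester group carry no labels, and the drawing changes no bond among them. C2 carries the cyclopropyl group, and that ring of three atoms stands on both sides of the arrow as drawn. C1 is the terminal methylene carbon of the alkene. Count the new neighbours: C5 ends up bonded to N8 and C2, and C1 to C2 and O3. A ring of five atoms closes, running through N8, C5, C2, C1 and O3.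

Those are drawings, though, and a drawing says nothing of energies or distances. The path taken by the calculation is the endo one, with the cyclopropyl group as the reference group, and there the reacting atoms form a ring of five atoms. Bond orders are Wiberg bond orders in the IAO basis and charges are IAO charges. Energies are given in electronic energy at B3LYP-D3(BJ)/def2-SVP in the gas phase and a barrier is counted from the complex of the two partners, unless something else is named. The path has a single stage.

Where on that path does the transition state lie? The transition state comes at 51% of the stretch of the path in which the bonds change. And how far have the bond changes come there? Judged by how far the bond changes have come at the transition state, 39% on average (under 40% early, over 60% late), the transition state is early; the per cent of the stretch says where it lies on the way, which is another measure.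

What separates C5 from C2, and O3 from C1, at that stage of the path? The point at 50% of the stretch of the path in which the bonds change has an electronic energy at B3LYP-D3(BJ)/def2-SVP in the gas phase of 17.2 kcal/mol above the complex of the two partners, with 2.16 Å for C5-C2 (bond order 0.39), 2.15 Å for O3-C1 (0.34).

How high is the climb? In the calculation the step has a barrier of 17.2 kcal/mol above the complex of the two partners, in electronic energy at B3LYP-D3(BJ)/def2-SVP in the gas phase. Beside it stands a barrier of 20.2 kcal/mol above the complex of the two partners, in electronic energy at ωB97M-V/def2-TZVP//B3LYP-D3(BJ)/def2-SVP in the gas phase.

And further along, how long are C5-C2 and O3-C1? The point at 98% of the stretch of the path in which the bonds change has an electronic energy at B3LYP-D3(BJ)/def2-SVP in the gas phase of 13.6 kcal/mol below the complex of the two partners, with 1.60 Å for C5-C2 (bond order 0.94), 1.60 Å for O3-C1 (0.87).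

At 98% of that stretch the path is not yet at its end: the energy there lies 8.3 kcal/mol above the minimum at the product end of the path. The calculation gives a reaction energy of -21.9 kcal/mol between the minima at the two ends of the path, in electronic energy at B3LYP-D3(BJ)/def2-SVP in the gas phase.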